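A: The forecaster had only the drawing, `C[C@H]1N[C@H]1[C@@H]1[O:5][CH2:3]1>>C[C@H]1N[C@H]1[C@@H]1[O+:5]=[C-:3]1.[H][H]`, together with the list of bonds that change, the level and the medium. It saw no energy and no geometry from the calculation.

B: What does the drawing itself say?

A: The reactant `C[C@H]1N[C@H]1[C@H]1[CH2:3][O:5]1` carries an epoxide joined to a methyl-bearing aziridine. C3 is the methylene carbon of the epoxide ring, bonded to O5 and to two hydrogens, H3a and H3b. C3-H3b breaks and C3-H3a breaks, while H3b-H3a forms and leaves as dihydrogen. In the drawn product C3 has a formal negative charge and O5 a formal positive one, and C3-O5 rises to a double bond. The reacting atoms C3, H3a and H3b make a ring of three at the transition state.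

B: How did the forecaster get from there to a barrier?

A: The forecaster reasoned that two carbon-hydrogen bonds would be given up for one bond between the hydrogens and an electron-deficient carbon. It expected the transition state to pay for a great part of that cost. The forecaster thought the aziridine and its methyl group would stay spectators. It expected the lone pair on O5 to help the bare carbon somewhat, and it expected the small ring to offset that help. On balance the forecaster expected a very high barrier.

B: And the geometry?

A: The forecaster reasoned that so costly a step should have a late transition state. It pictured the two hydrogens already close to bonding distance, so that H3b-H3a would stand only slightly above its value in free dihydrogen. It expected the two hydrogens to be unequally far gone, and it guessed a clearly stretched C3-H3a.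

B: Then the geometry of the saddle point, please.

A: At the start the calculation gives C3-H3b at 1.10 Å at the reactant end of the path and C3-H3a at 1.10 Å. The saddle point it finds shows H3b-H3a at 1.02 Å and C3-H3b at 1.67 Å and C3-H3a at 1.19 Å at the transition state. For the two bonds to carbon, C3-H3b at the transition state, 1.67 Å, is longer than C3-H3a, 1.19 Å. The finished dihydrogen has H3b-H3a at 0.76 Å at the product end of the path.

B: How far have the bonds changed by then?

A: A word on the measures: the bond orders are of Wiberg's kind, in the IAO basis and the charges are IAO charges, at B3LYP-D3(BJ)/def2-SVP. By the calculation, the three forming and breaking bonds have made 32% of their change in bond order on average at the transition state. Bond by bond, H3b-H3a stands at 28% of its change in bond order, C3-H3b stands at 36% of its change in bond order, and C3-H3a stands at 31% of its change in bond order. The calculation also finds that along the path the bonds change in one stage.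

B: Does C3-O5 take part at that point?

A: The calculation gives a bond order of 1.12 for C3-O5 at the transition state.

B: And the motion across the saddle?

A: The calculation gives a single imaginary frequency of 1172i cm-1, and in it H3b-H3a makes up 49% of the stretching of the three forming and breaking bonds in the imaginary mode.

B: Now the energy. On what footing?

A: As for the convention, what follows is electronic energy at ωB97M-V/def2-TZVP on geometries from B3LYP-D3(BJ)/def2-SVP in the gas phase wherever nothing else is named, with each barrier counted from the minimum at the reactant end of the path. The calculation gives a barrier of 95.9 kcal/mol in electronic energy above the minimum at the reactant end of the path at ωB97M-V/def2-TZVP//B3LYP-D3(BJ)/def2-SVP in the gas phase. For the whole step it gives a reaction energy of 71.7 kcal/mol in electronic energy between the minima at the two ends of the path at ωB97M-V/def2-TZVP//B3LYP-D3(BJ)/def2-SVP in the gas phase.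

B: Go through the guesses one at a time. The height?

A: On the barrier, the blind forecast of 90.0 kcal/mol for the barrier in electronic energy above the minimum at the reactant end of the path at ωB97M-V/def2-TZVP//B3LYP-D3(BJ)/def2-SVP in the gas phase came out 5.9 kcal/mol too low.

B: The place of the saddle point along the path?

A: On that, the blind forecast that the transition state would be late does not hold: the saddle point is early.

B: The new bond between the hydrogens?

A: For that distance, the blind forecast of 0.95 Å for H3b-H3a at the transition state came out 0.07 Å too short, which counts as a hit.

B: And the carbon-hydrogen bond it put a length on?

A: There, the forecast of 1.55 Å for C3-H3a came out 0.36 Å too long.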